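`C[C:9]1([C:6](=O)C(F)(F)F)[CH:2]=[CH:4][CH:1]=[CH:3]1>>C[C:9]1=[CH:3][CH:1]=[CH:4][C@@H:2]1[C:6](=O)C(F)(F)F`

`C[C:9]1([C:6](=O)c2c(F)c(F)c(F)c(F)c2F)[CH:2]=[CH:4][CH:1]=[CH:3]1>>C[C:9]1=[CH:3][CH:1]=[CH:4][C@H:2]1[C:6](=O)c1c(F)c(F)c(F)c(F)c1F`

Read from left to right, both reactions drawn here are of one class: each is a [1,5]-sigmatropic shift of an acyl group around a cyclopentadiene ring.

One group is swapped between the two structures: the trifluoromethyl member carries a trifluoromethyl group on the carbonyl carbon C6, and the pentafluorophenyl member carries a pentafluorophenyl ring there. The rest of the two starting materials is identical. Each is a cyclopentadiene ring of five carbons with one saturated ring carbon, and that carbon bears a methyl group and the ketone. In the labels, the saturated carbon is C9, and the ring runs from it through C2, C4, C1 and C3 back to C9, with double bonds at C2-C4 and C1-C3.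

In both members the C6-C9 bond breaks and the C6-C2 bond forms, so the ketone carbon passes from C9 to the neighbouring ring carbon C2, keeping its oxygen and its group. The ring bonds change in the same step: C9-C3 rises to a double bond, C4-C1 rises to a double bond, C2-C4 drops to a single bond and C1-C3 drops to a single bond.

The changed group sits directly on C6, an atom that loses one bond to the ring and gains another. The products are again cyclopentadienes: C2 carries a hydrogen and the ketone, and C9 carries the methyl group as a double-bonded ring carbon.

The numbers compared are electronic energies at B3LYP-D3(BJ)/def2-SVP; for either member a barrier is the height above the reactant at its lowest located minimum; gaps of 1.0 kcal/mol or less are left uncalled; one set of geometries, from the gas phase, serves both media.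

The barriers in the gas phase are 21.4 kcal/mol for the trifluoromethyl member and 18.1 kcal/mol for the pentafluorophenyl member: the two lie 3.3 kcal/mol apart, and the pentafluorophenyl member has the lower barrier.

For the trifluoromethyl member the barrier in a conductor-like polarizable continuum model of toluene is 21.4 kcal/mol, for the pentafluorophenyl member it is 18.1 kcal/mol: the two lie 3.3 kcal/mol apart, and the pentafluorophenyl member has the lower barrier.

The barriers move by 0.0 kcal/mol for the trifluoromethyl member and by 0.0 kcal/mol for the pentafluorophenyl member between the gas phase and the conductor-like model of toluene; the gap, the pentafluorophenyl member's barrier less the trifluoromethyl member's, stays at -3.3 kcal/mol: unchanged to the tenth.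

Across 119 counted pairs of 98 reactions in this class, by size, the median move is 0.2 kcal/mol for a barrier and 0.1 kcal/mol for a gap, and eight gaps of ten move by 0.3 kcal/mol or less; where the gap is called in the gas phase, in 33 pairs, the order holds in the conductor-like model of toluene in 29, turns in none and is too close to call in 4; the class's count takes in this pair too.

With a further pair of the class in view, the gap in the gas phase carries over to the conductor-like model of toluene as it is, within 0.3 kcal/mol in eight cases of ten; against a gap's 0.1 kcal/mol, a barrier's own median move is 0.2 kcal/mol: twice as much or more; these numbers are on the change of medium alone, not on how true the continuum model is.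

Here the gap moves by 0.0 kcal/mol, which is within the allowance of 0.3 kcal/mol; and the order stands: the lower barrier is the pentafluorophenyl member's in the gas phase and in the conductor-like model of toluene.

How often such an estimate holds was counted on some computed cases of the class; for further cases it may hold less often.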